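What height does the barrier of the step `COc1cccc(S[C:7]([O:1][CH2:2][CH:5]=[CH2:4])=[S:3])c1>>COc1cccc(S[C:7](=[O:1])[S:3][CH2:4][CH:5]=[CH2:2])c1` have, and what does the quoted number depend on?

C7 carries O1, S3 and a second sulfur atom, which is bonded to the benzene ring with the methoxy group. O1 bears the allyl chain, with C2 as its methylene carbon, C5 as its middle carbon and C4 as its terminal carbon. S3 is double-bonded to C7. S3-C4 forms and O1-C2 breaks. C7-O1 rises to a double bond and S3-C7 drops to a single bond. C2-C5 rises to a double bond and C5-C4 drops to a single bond. The reacting atoms form a ring of six atoms, chair in shape.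

As drawn, from left to right, this step is a concerted [3,3] rearrangement of an O-allylic thiono compound to the S-allylic thiolo compound.

The forecaster reasoned that gaining a carbon-oxygen double bond for a carbon-sulfur double bond would dominate the exchange of single bonds. The forecaster expected the product to lie clearly below the reactant. The forecaster thought the large soft sulfur S3 would reach C4 easily. It reasoned that the thiocarbonyl group would polarise O1-C2 and that this bond would loosen readily. It expected a barrier well below that of the all-carbon analogue.

Energies are given in electronic energy at ωB97M-V/def2-TZVP//B3LYP-D3(BJ)/def2-SVP in the gas phase, unless something else is named, and a barrier is counted from the reactant at its lowest located minimum. The calculation arrives at a 30.8 kcal/mol barrier in electronic energy above the reactant at its lowest located minimum at ωB97M-V/def2-TZVP//B3LYP-D3(BJ)/def2-SVP in the gas phase. As for the height of the climb, the blind forecast of 26.0 kcal/mol for the barrier in electronic energy above the reactant at its lowest located minimum at ωB97M-V/def2-TZVP//B3LYP-D3(BJ)/def2-SVP in the gas phase came out 4.8 kcal/mol too low.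

Zero-point energy is the vibrational energy that a molecule keeps even in its lowest vibrational state. With this term included, the step has a 29.5 kcal/mol barrier in electronic energy with zero-point energy above the reactant at its lowest located minimum at ωB97M-V/def2-TZVP//B3LYP-D3(BJ)/def2-SVP in the gas phase. Enthalpy brings a 29.2 kcal/mol barrier in enthalpy above the reactant at its lowest located minimum at ωB97M-V/def2-TZVP//B3LYP-D3(BJ)/def2-SVP in the gas phase. Free energy comes next, with a 30.5 kcal/mol barrier in free energy (harmonic, 1 atm) above the reactant at its lowest located minimum at ωB97M-V/def2-TZVP//B3LYP-D3(BJ)/def2-SVP in the gas phase. A separate treatment of the low modes yields a 30.1 kcal/mol barrier in free energy (low modes after Grimme, 1 atm) above the reactant at its lowest located minimum at ωB97M-V/def2-TZVP//B3LYP-D3(BJ)/def2-SVP in the gas phase. With the standard state changed, the step has a 30.5 kcal/mol barrier in free energy (harmonic, 1 M) above the reactant at its lowest located minimum at ωB97M-V/def2-TZVP//B3LYP-D3(BJ)/def2-SVP in the gas phase and a 30.1 kcal/mol barrier in free energy (low modes after Grimme, 1 M) above the reactant at its lowest located minimum at ωB97M-V/def2-TZVP//B3LYP-D3(BJ)/def2-SVP in the gas phase.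

The level of theory is the next thing to vary. With the saddle point and the minima on both sides kept as optimised at B3LYP-D3(BJ)/def2-SVP, the barrier in electronic energy above the reactant at its lowest located minimum in the gas phase comes to 25.9 kcal/mol at B3LYP-D3(BJ)/def2-SVP, 31.1 kcal/mol at M06-2X/6-31G(d), 28.0 kcal/mol at PBE0-D3(BJ)/def2-TZVP, 30.4 kcal/mol at ωB97X-D/6-311+G(d,p) and 30.8 kcal/mol at ωB97M-V/def2-TZVP. Set against the level of the geometry, in electronic energy in the gas phase, the change from B3LYP-D3(BJ)/def2-SVP to M06-2X/6-31G(d)//B3LYP-D3(BJ)/def2-SVP raises the barrier, counted from the reactant at its lowest located minimum, by 5.2 kcal/mol. On the same footing, in electronic energy in the gas phase, the change from B3LYP-D3(BJ)/def2-SVP to PBE0-D3(BJ)/def2-TZVP//B3LYP-D3(BJ)/def2-SVP raises the barrier, counted from the reactant at its lowest located minimum, by 2.1 kcal/mol, and in electronic energy in the gas phase, the change from B3LYP-D3(BJ)/def2-SVP to ωB97X-D/6-311+G(d,p)//B3LYP-D3(BJ)/def2-SVP raises the barrier, counted from the reactant at its lowest located minimum, by 4.5 kcal/mol.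

The step leads to the product. It has a reaction energy in electronic energy between the minima at the two ends of the path at ωB97M-V/def2-TZVP//B3LYP-D3(BJ)/def2-SVP in the gas phase that comes to -20.0 kcal/mol. It also has a reaction energy in electronic energy between the minima at the two ends of the path at B3LYP-D3(BJ)/def2-SVP in the gas phase that comes to -18.5 kcal/mol. The calculation adds a reaction energy in electronic energy between the separate, relaxed molecules of the two sides at ωB97M-V/def2-TZVP//B3LYP-D3(BJ)/def2-SVP in the gas phase that comes to -12.8 kcal/mol. The blind forecast of -13.0 kcal/mol for the reaction energy in electronic energy between the separate, relaxed molecules of the two sides at ωB97M-V/def2-TZVP//B3LYP-D3(BJ)/def2-SVP in the gas phase came out 0.2 kcal/mol too low, which counts as a hit.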